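`COC(=O)[CH2:9][C:5]1([N+:8](=[O:3])[O-:6])CCCC1`

Let's look at the board. C5 sits in a five-membered carbon ring and carries the nitro group through N8. Beside it stands C9, a methylene carbon that carries the methyl ester group and, as one of its two hydrogens, H9. The reaction as drawn is `COC(=O)[CH2:9][C:5]1([N+:8](=[O:3])[O-:6])CCCC1>>COC(=O)[CH:9]=[C:5]1CCCC1.[N:8](=[O:3])[OH:6]`. As drawn, from left to right, this step is a five-centre loss of nitrous acid from a nitroalkane. Reading across the arrow, two bonds break, C5-N8 and H9-C9, and one forms, H9-O6. C9-C5 rises to a double bond. The nitrogen leaves with O3 and O6 as `O=NO`.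

We have one set of geometries to work with: the saddle point, with the ester carbonyl s-cis to the forming C9-C5 double bond, and the minima on both sides are optimised at B3LYP-D3(BJ)/def2-SVP, and each other level we put up is a single point on those geometries. How high does the saddle point stand above the reactant? What energy separates the two sides? And how far do those two numbers differ from one level to the next?

Unless the sentence names something else, read every energy as electronic energy at B3LYP-D3(BJ)/def2-SVP in the gas phase and every barrier as measured from the reactant at its lowest located minimum. We begin with the level of the geometries, which has a 37.9 kcal/mol barrier in electronic energy above the reactant at its lowest located minimum at B3LYP-D3(BJ)/def2-SVP in the gas phase. For the two sides of the arrow it has a reaction energy of 22.7 kcal/mol in electronic energy between the separate, relaxed molecules of the two sides at B3LYP-D3(BJ)/def2-SVP in the gas phase.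

Now come two other basis sets under the same functional, starting with B3LYP-D3(BJ)/6-31G(d). This single point returns a 39.6 kcal/mol barrier in electronic energy above the reactant at its lowest located minimum at B3LYP-D3(BJ)/6-31G(d)//B3LYP-D3(BJ)/def2-SVP in the gas phase. The two sides come out at a reaction energy of 22.0 kcal/mol in electronic energy between the separate, relaxed molecules of the two sides at B3LYP-D3(BJ)/6-31G(d)//B3LYP-D3(BJ)/def2-SVP in the gas phase. Set against B3LYP-D3(BJ)/def2-SVP, B3LYP-D3(BJ)/6-31G(d)//B3LYP-D3(BJ)/def2-SVP raises the barrier, counted from the reactant at its lowest located minimum, by 1.7 kcal/mol; both barriers are in electronic energy in the gas phase.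

The second basis set, in B3LYP-D3(BJ)/def2-TZVP, brings a 36.1 kcal/mol barrier in electronic energy above the reactant at its lowest located minimum at B3LYP-D3(BJ)/def2-TZVP//B3LYP-D3(BJ)/def2-SVP in the gas phase. Across the arrow stands a reaction energy of 15.6 kcal/mol in electronic energy between the separate, relaxed molecules of the two sides at B3LYP-D3(BJ)/def2-TZVP//B3LYP-D3(BJ)/def2-SVP in the gas phase. Set against B3LYP-D3(BJ)/def2-SVP, B3LYP-D3(BJ)/def2-TZVP//B3LYP-D3(BJ)/def2-SVP lowers the barrier, counted from the reactant at its lowest located minimum, by 1.8 kcal/mol; both barriers are in electronic energy in the gas phase.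

Then we change functional and put up M06-2X/6-311+G(d,p). The single point there has a 43.0 kcal/mol barrier in electronic energy above the reactant at its lowest located minimum at M06-2X/6-311+G(d,p)//B3LYP-D3(BJ)/def2-SVP in the gas phase. For the two sides we write a reaction energy of 20.4 kcal/mol in electronic energy between the separate, relaxed molecules of the two sides at M06-2X/6-311+G(d,p)//B3LYP-D3(BJ)/def2-SVP in the gas phase. Set against B3LYP-D3(BJ)/def2-SVP, M06-2X/6-311+G(d,p)//B3LYP-D3(BJ)/def2-SVP raises the barrier, counted from the reactant at its lowest located minimum, by 5.1 kcal/mol; both barriers are in electronic energy in the gas phase.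

What does that functional give with the other basis set, in M06-2X/def2-TZVP? The saddle point now carries a 43.1 kcal/mol barrier in electronic energy above the reactant at its lowest located minimum at M06-2X/def2-TZVP//B3LYP-D3(BJ)/def2-SVP in the gas phase. The two sides stand at a reaction energy of 18.5 kcal/mol in electronic energy between the separate, relaxed molecules of the two sides at M06-2X/def2-TZVP//B3LYP-D3(BJ)/def2-SVP in the gas phase. Set against B3LYP-D3(BJ)/def2-SVP, M06-2X/def2-TZVP//B3LYP-D3(BJ)/def2-SVP raises the barrier, counted from the reactant at its lowest located minimum, by 5.2 kcal/mol; both barriers are in electronic energy in the gas phase.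

The last single point on the board comes to a 41.1 kcal/mol barrier in electronic energy above the reactant at its lowest located minimum at ωB97X-D/6-311+G(d,p)//B3LYP-D3(BJ)/def2-SVP in the gas phase. Beside that we note a reaction energy of 20.4 kcal/mol in electronic energy between the separate, relaxed molecules of the two sides at ωB97X-D/6-311+G(d,p)//B3LYP-D3(BJ)/def2-SVP in the gas phase. Set against B3LYP-D3(BJ)/def2-SVP, ωB97X-D/6-311+G(d,p)//B3LYP-D3(BJ)/def2-SVP raises the barrier, counted from the reactant at its lowest located minimum, by 3.2 kcal/mol; both barriers are in electronic energy in the gas phase.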